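A methoxycarbonyl group, a methyl group and a pyridine ring sit on or next to the reacting atoms of the step `COC(=O)[N-:2][N+:1](C)=[CH2:7].c1ccc([C:8]#[CH:6])nc1>>COC(=O)[N:2]1[N:1](C)[CH2:7][CH:6]=[C:8]1c1ccccn1`. The step drawn here, read from left to right, is a 1,3-dipolar cycloaddition of an azomethine imine to an alkyne. The left side holds two molecules. The azomethine imine `[CH2:7]=[N+:1](C)[N-:2]C(=O)OC` is uncharged overall and carries two formal charges on adjacent nitrogen atoms: positive on N1 and negative on N2. N2 bears the methoxycarbonyl group, while N1 bears the methyl group and is double-bonded to the methylene carbon C7. The alkyne `[CH:6]#[C:8]c1ccccn1` is a pyridine with an ethynyl group on the ring carbon next to the ring nitrogen. In that ethynyl group, C8 is the internal carbon, attached to the pyridine ring, and C6 is the terminal carbon, bearing a hydrogen. The right side holds one molecule, the dihydropyrazole `COC(=O)[N:2]1[C:8](c2ccccn2)=[CH:6][CH2:7][N:1]1C`, which has a five-membered ring made up of N2, N1, C7, C6 and C8 and carries no formal charges. Two bonds form. C7-C6 joins the methylene carbon to the terminal alkyne carbon, and N2-C8 joins the nitrogen bearing the methoxycarbonyl group to the alkyne carbon bearing the pyridine ring. The methoxycarbonyl group and the pyridine ring therefore stand on neighbouring ring atoms in the product. C7-N1 drops to a single bond, and C6-C8 drops to a double bond. A reaction energy here is the product side's energy less the reactant side's, taken between the separate, relaxed molecules of the two sides; everything here is at B3LYP-D3(BJ)/def2-SVP in the gas phase, the geometries and harmonic frequencies too; in this class two molecules become one. For this step the calculation gives a reaction energy of -69.1 kcal/mol in electronic energy and of -65.0 kcal/mol with zero-point energy: its correction is +4.1 kcal/mol. Zero-point energy is what vibrations hold even at absolute zero; where two molecules join, part of their translation and rotation turns into new vibrations, which add to the product side's zero-point energy. Taking every class together, over 22,029 computed steps in which two molecules become one, none larger than 28 non-hydrogen atoms, +4.5 kcal/mol is the median correction, and from +3.4 kcal/mol to +5.6 kcal/mol lie four in five; for a step whose class is not counted, that gives: electronic reaction energy plus 4.5 kcal/mol, margin 1.1 kcal/mol. That count is mostly of cycloadditions, though, and a whole class of any kind can lie outside its margin. Set apart as this class, 137 counted steps show a median correction of +4.4 kcal/mol, with +4.0 kcal/mol to +4.7 kcal/mol for four in five; this step lies inside that range. The class's rule gives a further step's reaction energy with zero-point energy as its electronic reaction energy plus 4.4 kcal/mol, give or take 0.4 kcal/mol (how far that range reaches from its median); the margins told here describe the correction's spread, not the reaction energy's accuracy. This step by the coarser rule: -64.6 kcal/mol, against -65.0 kcal/mol from the calculation, a gap of 0.4 kcal/mol, inside that rule's margin of 1.1 kcal/mol. The class's rule, worked likewise: -69.1 kcal/mol plus 4.4 kcal/mol gives -64.7 kcal/mol, 0.3 kcal/mol from the computed -65.0 kcal/mol, inside the class's margin of 0.4 kcal/mol; here the class's rule comes nearer.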